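How high is the barrier of this step, how does it stand among the steps of its class, and what is to be allowed for on a next step of that class? The first reactant, `COC(=O)[N-:9]/[N+:3](C)=[N:5]/C`, is an open chain of three nitrogens: N9 at one end carries a methoxycarbonyl group and a formal negative charge, N3 in the middle carries a methyl group and a formal positive charge, and N5 at the other end carries a methyl group and is joined to N3 by a double bond. The second reactant, `C[C:1]#[C:7]C(F)(F)F`, has a carbon-carbon triple bond between C1, which carries a methyl group, and C7, which carries a trifluoromethyl group. Drawn whole, the step is `COC(=O)[N-:9]/[N+:3](C)=[N:5]/C.C[C:1]#[C:7]C(F)(F)F>>COC(=O)[N:9]1[N:3](C)[N:5](C)[C:1](C)=[C:7]1C(F)(F)F`. The step drawn here, read from left to right, is a 1,3-dipolar cycloaddition of an azimine to an alkyne. The two ends of the nitrogen chain bond to the two alkyne carbons: the nitrogen with the methyl group is joined to the carbon with the methyl group, and the nitrogen with the methoxycarbonyl group to the carbon with the trifluoromethyl group. Two bonds form, N5-C1 and N9-C7. N5-N3 drops to a single bond, and C1-C7 drops from a triple to a double bond. N3-N9 is drawn as a single bond on each side of the arrow. At the saddle point N9, N3, N5, C1 and C7 form a ring of five atoms. The product `COC(=O)[N:9]1[C:7](C(F)(F)F)=[C:1](C)[N:5](C)[N:3]1C` holds a new ring of five atoms, three nitrogens in a row closed by a carbon-carbon double bond. N9 and N3 now stand neutral, N5 bears three single bonds, and C1 and C7 keep their methyl and trifluoromethyl groups on the new double bond. Barriers from the separated molecules, in electronic energy, in the gas phase, on geometries optimised at B3LYP-D3(BJ)/def2-SVP. +6.6 kcal/mol: by so much this step's barrier moves from B3LYP-D3(BJ)/def2-SVP, 6.5 kcal/mol, to B3LYP-D3(BJ)/def2-TZVP, 13.1 kcal/mol. Of its class 255 steps are computed alike: for them that move has a median of +5.2 kcal/mol, and eight of ten lie between +3.7 kcal/mol and +6.3 kcal/mol: this step lies over the upper end of that span. In eight of ten or more of these steps the class's median, added to the barrier at B3LYP-D3(BJ)/def2-SVP, gave the barrier at B3LYP-D3(BJ)/def2-TZVP to within 1.5 kcal/mol: on a next step of the class computed alike allow for that much. Tried on this step: 11.7 kcal/mol expected, 13.1 kcal/mol found at B3LYP-D3(BJ)/def2-TZVP: off by 1.4 kcal/mol, inside the allowance.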